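`C/[N:5]=[N+:6](\C)[N-:8]C(=O)C(F)(F)F.N#CC[CH:7]=[CH2:9]`

A methyl group sits on N5 and another on N6 of the three-nitrogen chain in `C/[N:5]=[N+:6](\C)[N-:8]C(=O)C(F)(F)F`, and a trifluoroacetyl group sits on N8. N5 is drawn with a double bond to N6 and a single bond to its methyl group. N6 bears the formal positive charge, and N8, singly bonded to N6, bears the formal negative charge. The carbonyl carbon of the trifluoroacetyl group stands directly on N8 and carries the trifluoromethyl group. The partner `N#CC[CH:7]=[CH2:9]` has one carbon-carbon double bond, between C7 and C9. C7 bears a hydrogen and a cyanomethyl group, and C9 is an unsubstituted methylene end. The chain offers two end atoms, N5 and N8, and the double bond offers two carbons, so joining end to end closes a ring. The product as drawn shows which end meets which carbon: `C[N:5]1[N:6](C)[N:8](C(=O)C(F)(F)F)[C@@H:7](CC#N)[CH2:9]1`. Its ring has five atoms, three nitrogens and two carbons. N5-C9 is a new bond, joining the methyl-bearing end of the chain to the methylene end. N8-C7 is a new bond, joining the acylated nitrogen to the carbon with the cyanomethyl group. N5-N6 drops to a single bond, and C9-C7 drops to a single bond. The product is drawn without formal charges, and C7 is now a stereocentre with a defined configuration. The cyano group and the trifluoroacetyl group pass through unchanged as drawn. Both new bonds belong to the same step, which has one transition state: it is endo, and in it the reacting atoms form a ring of five atoms. How high does that transition state stand?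

No structure was relaxed in a solvent: each number there rests on single points at the gas-phase geometries and is set against the gas phase; energies are electronic, at B3LYP-D3(BJ)/def2-SVP, the barrier counted from the complex of the two partners; 0.5 kcal/mol or less counts as about the same. For this step the calculation gives a barrier of 15.2 kcal/mol in the gas phase. In acetonitrile the conductor-like model raises the barrier by 0.4 kcal/mol and SMD raises it by 0.2 kcal/mol: both count as about the same as in the gas phase. In toluene the conductor-like model raises the barrier by 0.2 kcal/mol and SMD lowers it by 0.3 kcal/mol: both count as about the same as in the gas phase. Acetonitrile and toluene leave the barrier about where the other does, 0.2 kcal/mol apart, both in the conductor-like model. By charge is meant the IAO charge. The labelled atoms are N5, N6 and N8 of the nitrogen chain and C7 and C9 of the carbon-carbon double bond; at them N5-C9 and N8-C7 form, and N5-N6 and C9-C7 drop to single bonds. At the transition state the labelled atoms bear 0.29 e less charge, signs aside, than at the reactant end of the path. Take 100 steps computed alike whose labelled atoms bear over 0.10 e less charge, signs aside, at the transition state: acetonitrile in the conductor-like model lowers the barrier in 31 of them, leaves it about the same in 35 and raises it in 34; this step is among the 35 with about the same barrier; in SMD acetonitrile leaves this step's barrier about the same.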